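Which bonds have to be made and broken in `Fc1ccccc1[C@H:2]1[CH:1]=[CH:9][CH2:3][N:4]=[N:6]1>>Fc1ccccc1/[CH:2]=[CH:1]/[CH:9]=[CH2:3].[N:4]#[N:6]`?

The step drawn here, read from left to right, is a retro-Diels-Alder loss of dinitrogen from a 3,6-dihydropyridazine to a diene.

Two bonds break, C2-N6 and C3-N4, and no pair of atoms that stands apart in the reactant ends up bonded. The reactant is a six-membered ring of C2, C1, C9, C3, N4 and N6, with double bonds at C1-C9 and N4-N6. C2 bears one hydrogen and an aryl group, a benzene ring with fluorine ortho to the point of attachment, and it is the one stereocentre drawn. C3 is a methylene group bonded to N4, and C1 and C9 each carry one hydrogen. C2-C1 rises to a double bond, drawn trans in the product. C9-C3 rises to a double bond as well. C1-C9 drops to a single bond. N4-N6 rises to a triple bond, and N4 and N6 leave as dinitrogen, a molecule of its own. In the diene, C3 is the methylene end and C2 is the end that bears the aryl group.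

The level is B3LYP-D3(BJ)/def2-SVP throughout, and the kind of energy is electronic; nothing was optimised in a solvent model: the gas-phase geometries are kept, and the energy in such a model is computed on them as they are; barriers are heights above the reactant at its lowest located minimum.

The barrier of this step is 6.0 kcal/mol in the gas phase, 7.0 kcal/mol in a conductor-like polarizable continuum model of acetonitrile: the change of medium shifts the barrier by +1.0 kcal/mol.

Taking the 345 counted steps of the class together, the barrier shifts by a median of +1.9 kcal/mol, in eight of ten steps by +0.8 kcal/mol to +2.3 kcal/mol; this step, itself counted, lies within that span.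

If a further step of this class is in question, add 1.9 kcal/mol to the value in the gas phase, and the result estimates that step's barrier in the conductor-like model of acetonitrile; the margin on that is 1.1 kcal/mol, the farthest that the span runs from its median; no error of a continuum model is in that margin, only the spread of the shift; the margin of this class is larger than half of its median shift (1.1 kcal/mol against 1.9 kcal/mol): in eight of ten counted steps the barrier shifts the same way, by +0.8 kcal/mol at one end and +2.3 kcal/mol at the other.

Taking this step as the case, 6.0 kcal/mol plus 1.9 kcal/mol is 7.9 kcal/mol; the calculation in the conductor-like model of acetonitrile gives 7.0 kcal/mol; the gap, 0.9 kcal/mol, lies inside the margin; had nothing been added, 1.0 kcal/mol would lie between the two.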